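The forecaster thought at once of a four-membered ring coming apart across two opposite bonds. The starting material is `C[CH:5]1[NH:7][C:6](=O)[NH:9]1`, and the products are `[H]/[N:7]=[CH:5]\C` and `O=[C:6]=[NH:9]`. The ring holds four atoms: C5, N7, C6 and N9. C5 carries a methyl group, and C6 carries the carbonyl oxygen. C5-N9 breaks and N7-C6 breaks. C5-N7 rises to a double bond in the one fragment. N9-C6 rises to a double bond in the other fragment.

The forecaster reasoned that the methyl group would make C5 the better place for positive character to build up. It reasoned that the carbonyl group would let N9 take up negative character once its bond to C5 loosens. The forecaster therefore expected the two cleavages to be staggered within one continuous motion. C5-N9 was expected to stretch the furthest, with the lone pair on N7 expected to push toward C5. N7-C6 was expected to be released afterwards and should then be only moderately stretched at the saddle point. On the energy, the forecaster argued that cutting two ring bonds of a urea in one event would be costly. It reasoned that the amide-type stabilization of the urea would be given up on the way to the saddle point. The forecaster judged that the saddle point would be central.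

Now to the ring as the calculation has it. The starting geometry shows a C5-N9 distance of 1.47 Å at the reactant end of the path and an N7-C6 distance of 1.41 Å. At the saddle point the calculation gives lengths of 2.18 Å for C5-N9 and 1.54 Å for N7-C6 at the transition state. On the sequence of the two cleavages, along the path C5-N9 changes before N7-C6, and the path has a single stage.

A word on conventions is needed here: charges are IAO charges and bond orders are Wiberg bond orders in the IAO basis, at B3LYP-D3(BJ)/def2-SVP. The calculation finds that C5-N9 stands at 65% of its change in bond order at the transition state, while N7-C6 stands at 28% of its change in bond order. For the pair, on average the two breaking bonds stand at 47% of their change in bond order. The two ring bonds that stay show up as C5-N7 with a bond order of 1.44 and N9-C6 with a bond order of 1.44. Next come the charges. For the departing nitrogen the calculation gives -0.41 e on N9 at the reactant end of the path and -0.59 e on N9 at the transition state. For the carbon with the methyl group it gives 0.13 e on C5 at the reactant end of the path and 0.17 e on C5 at the transition state.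

What remains is the cost of getting there. For the energies, barriers are counted from the minimum at the reactant end of the path; unless something else is named they are given in electronic energy, in the gas phase, at ωB97M-V/def2-TZVP//B3LYP-D3(BJ)/def2-SVP. The calculation gives a 41.2 kcal/mol barrier in electronic energy above the minimum at the reactant end of the path at ωB97M-V/def2-TZVP//B3LYP-D3(BJ)/def2-SVP in the gas phase. The fragmentation itself comes with a reaction energy of 11.8 kcal/mol in electronic energy between the minima at the two ends of the path at ωB97M-V/def2-TZVP//B3LYP-D3(BJ)/def2-SVP in the gas phase.

The verdicts can now be taken item by item. On the height of the climb, the blind forecast of 38.0 kcal/mol for the barrier in electronic energy above the minimum at the reactant end of the path at ωB97M-V/def2-TZVP//B3LYP-D3(BJ)/def2-SVP in the gas phase came out 3.2 kcal/mol too low. On the place of the saddle point along the path, the blind forecast that the transition state would be central holds: this is a central transition state. On the bond between the methyl-bearing carbon and its departing nitrogen, the blind forecast of 2.15 Å for C5-N9 at the transition state came out 0.03 Å too short, which counts as a hit. On the other ring bond, the forecast of 1.75 Å for N7-C6 came out 0.21 Å too long.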